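`COc1cccc([N+:6]([C-:3](C)[CH:1]=[CH2:4])=[CH2:2])c1`

What exactly changes from one member of this series to the next? One position only: the group on N6. Twelve groups are tried there. Nine join N6 through a carbon of a benzene ring: 2-methoxyphenyl, 3-methoxyphenyl, 3-nitrophenyl, 3-cyanophenyl, 3,5-difluorophenyl, 4-methylphenyl, 4-bromophenyl, 4-nitrophenyl and 4-acetylphenyl. Three join it through a saturated carbon: benzyl, cyclopentyl and (trimethylsilyl)methyl.

What is shared by all twelve? The 3-methoxyphenyl member can stand for the rest as a drawing: `COc1cccc([N+:6]([C-:3](C)[CH:1]=[CH2:4])=[CH2:2])c1>>COc1cccc([N:6]2[C:3](C)=[CH:1][CH2:4][CH2:2]2)c1`. The labels on the reacting atoms are the same throughout. N6 carries a formal positive charge and a double bond to C2. C3, its other neighbour in the chain, carries a formal negative charge and a methyl group, and C3 is bonded to C1, which is double-bonded to C4. The chain thus runs C2, N6, C3, C1, C4, and its two ends are the atoms that meet. C2-C4 forms as the one new bond. C1-C4 drops to a single bond, C3-C1 rises to a double bond, and N6-C2 drops to a single bond. The product as drawn holds a five-membered ring with one nitrogen in it, and the formal charges are gone.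

Where does the varied group sit relative to all this? It hangs on N6, the atom bonded to C2, and it stands on neither end of the new bond. Among the benzene rings, the place of the group sorts the members. The 2-methoxyphenyl ring has its group on the carbon next to the one bonded to N6. The 3-methoxyphenyl, 3-nitrophenyl and 3-cyanophenyl rings have one carbon between, and the 3,5-difluorophenyl ring has that on both sides. The 4-methylphenyl, 4-bromophenyl, 4-nitrophenyl and 4-acetylphenyl rings carry the group across from the carbon bonded to N6. The methoxy group appears in two places and so does the nitro group. Among the saturated links, benzyl and (trimethylsilyl)methyl share a methylene carbon on N6, and cyclopentyl has a ring carbon there.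

None of that says how high the climb is, and a drawing cannot. What has to be known is the height for each member, so the calculation must speak. What follows is electronic energy at ωB97M-V/def2-TZVP on geometries from B3LYP-D3(BJ)/def2-SVP in the gas phase, with each barrier counted from the reactant at its lowest located minimum, wherever nothing else is named.

For a first pair from the benzene rings, the barrier in electronic energy above the reactant at its lowest located minimum at ωB97M-V/def2-TZVP//B3LYP-D3(BJ)/def2-SVP in the gas phase for the 3-methoxyphenyl member, 10.2 kcal/mol, and that for the 3-nitrophenyl member, 9.4 kcal/mol, are about the same. A ring and a methylene link come next: the barrier in electronic energy above the reactant at its lowest located minimum at ωB97M-V/def2-TZVP//B3LYP-D3(BJ)/def2-SVP in the gas phase for the benzyl member, 8.6 kcal/mol, is lower than that for the 2-methoxyphenyl member, 10.2 kcal/mol. Two rings with the group across from the carbon bonded to N6 make the third pair: the barrier in electronic energy above the reactant at its lowest located minimum at ωB97M-V/def2-TZVP//B3LYP-D3(BJ)/def2-SVP in the gas phase for the 4-methylphenyl member, 9.8 kcal/mol, and that for the 4-bromophenyl member, 9.6 kcal/mol, are about the same. The ring with two fluorine atoms can go beside the saturated ring: the barrier in electronic energy above the reactant at its lowest located minimum at ωB97M-V/def2-TZVP//B3LYP-D3(BJ)/def2-SVP in the gas phase for the 3,5-difluorophenyl member, 9.0 kcal/mol, and that for the cyclopentyl member, 9.0 kcal/mol, are about the same. For the nitro and acetyl groups on the same ring carbon, the barrier in electronic energy above the reactant at its lowest located minimum at ωB97M-V/def2-TZVP//B3LYP-D3(BJ)/def2-SVP in the gas phase for the 4-nitrophenyl member, 9.4 kcal/mol, and that for the 4-acetylphenyl member, 9.6 kcal/mol, are about the same. How high does the series reach? The highest barrier in electronic energy above the reactant at its lowest located minimum at ωB97M-V/def2-TZVP//B3LYP-D3(BJ)/def2-SVP in the gas phase in the series is 11.3 kcal/mol, for the (trimethylsilyl)methyl member. The remaining member, with its cyano group, comes in with a barrier of 9.5 kcal/mol in electronic energy above the reactant at its lowest located minimum at ωB97M-V/def2-TZVP//B3LYP-D3(BJ)/def2-SVP in the gas phase for the 3-cyanophenyl member. Across all twelve stands a range of 2.7 kcal/mol between the lowest and the highest value of the barrier in electronic energy above the reactant at its lowest located minimum at ωB97M-V/def2-TZVP//B3LYP-D3(BJ)/def2-SVP in the gas phase in the series.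

Heights alone leave open where on the path the saddle point lies. By bond order is meant the Wiberg bond order in the IAO basis, at B3LYP-D3(BJ)/def2-SVP. The transition state is early in all twelve members.

How wide is the gap still to be closed there, member by member? The saturated links show a C2-C4 distance of 2.47 Å at the transition state of the benzyl member, a C2-C4 distance of 2.48 Å at the transition state of the cyclopentyl member and a C2-C4 distance of 2.45 Å at the transition state of the (trimethylsilyl)methyl member. Three rings with a carbon between the group and the junction show a C2-C4 distance of 2.53 Å at the transition state of the 3-nitrophenyl member, a C2-C4 distance of 2.52 Å at the transition state of the 3-cyanophenyl member and a C2-C4 distance of 2.52 Å at the transition state of the 3,5-difluorophenyl member. Three rings with the group across the ring show a C2-C4 distance of 2.54 Å at the transition state of the 4-nitrophenyl member, a C2-C4 distance of 2.52 Å at the transition state of the 4-acetylphenyl member and a C2-C4 distance of 2.51 Å at the transition state of the 4-bromophenyl member. The last three are the methyl ring and the two methoxy rings, with a C2-C4 distance of 2.50 Å at the transition state of the 4-methylphenyl member, a C2-C4 distance of 2.51 Å at the transition state of the 3-methoxyphenyl member and a C2-C4 distance of 2.51 Å at the transition state of the 2-methoxyphenyl member.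

One more quantity needs checking before anything can be asked of the barriers: the energy between the two ends of the step, open chain and closed ring. The group bearing silicon stands at a reaction energy for the (trimethylsilyl)methyl member of -43.5 kcal/mol in electronic energy between the reactant and the product, each at its lowest located minimum at ωB97M-V/def2-TZVP//B3LYP-D3(BJ)/def2-SVP in the gas phase, and the saturated ring at a reaction energy for the cyclopentyl member of -47.5 kcal/mol in electronic energy between the reactant and the product, each at its lowest located minimum at ωB97M-V/def2-TZVP//B3LYP-D3(BJ)/def2-SVP in the gas phase. With a phenyl ring one methylene carbon away from N6 there is a reaction energy for the benzyl member of -46.8 kcal/mol in electronic energy between the reactant and the product, each at its lowest located minimum at ωB97M-V/def2-TZVP//B3LYP-D3(BJ)/def2-SVP in the gas phase. The two methoxy rings carry a reaction energy for the 2-methoxyphenyl member of -45.8 kcal/mol in electronic energy between the reactant and the product, each at its lowest located minimum at ωB97M-V/def2-TZVP//B3LYP-D3(BJ)/def2-SVP in the gas phase and a reaction energy for the 3-methoxyphenyl member of -47.1 kcal/mol in electronic energy between the reactant and the product, each at its lowest located minimum at ωB97M-V/def2-TZVP//B3LYP-D3(BJ)/def2-SVP in the gas phase. The methyl and bromine rings have a reaction energy for the 4-methylphenyl member of -46.3 kcal/mol in electronic energy between the reactant and the product, each at its lowest located minimum at ωB97M-V/def2-TZVP//B3LYP-D3(BJ)/def2-SVP in the gas phase and a reaction energy for the 4-bromophenyl member of -47.7 kcal/mol in electronic energy between the reactant and the product, each at its lowest located minimum at ωB97M-V/def2-TZVP//B3LYP-D3(BJ)/def2-SVP in the gas phase. The acetyl and cyano rings have a reaction energy for the 4-acetylphenyl member of -49.1 kcal/mol in electronic energy between the reactant and the product, each at its lowest located minimum at ωB97M-V/def2-TZVP//B3LYP-D3(BJ)/def2-SVP in the gas phase and a reaction energy for the 3-cyanophenyl member of -49.0 kcal/mol in electronic energy between the reactant and the product, each at its lowest located minimum at ωB97M-V/def2-TZVP//B3LYP-D3(BJ)/def2-SVP in the gas phase. The ring with two fluorine atoms has a reaction energy for the 3,5-difluorophenyl member of -50.0 kcal/mol in electronic energy between the reactant and the product, each at its lowest located minimum at ωB97M-V/def2-TZVP//B3LYP-D3(BJ)/def2-SVP in the gas phase. The two nitro rings have a reaction energy for the 3-nitrophenyl member of -49.4 kcal/mol in electronic energy between the reactant and the product, each at its lowest located minimum at ωB97M-V/def2-TZVP//B3LYP-D3(BJ)/def2-SVP in the gas phase and a reaction energy for the 4-nitrophenyl member of -50.7 kcal/mol in electronic energy between the reactant and the product, each at its lowest located minimum at ωB97M-V/def2-TZVP//B3LYP-D3(BJ)/def2-SVP in the gas phase.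

Does the reaction energy go along with the barrier here?

Among the twelve members, in every pair that differs in both, the lower barrier in electronic energy above the reactant at its lowest located minimum at ωB97M-V/def2-TZVP//B3LYP-D3(BJ)/def2-SVP in the gas phase goes with the lower reaction energy between the reactant and the product, each at its lowest located minimum; in four further pairs the barrier differs though the reaction energy does not.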